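When `CC[N+:4](=[CH2:6])[O-:1]` adds across the triple bond of `CCOC(=O)C[C:5]#[CH:2]`, which of the two possible orientations has the lower barrier, and in what do the two transition states differ?

Start with the groups on the reacting atoms. In the nitrone, N4 carries an ethyl group and a formal positive charge, O1 bears the formal negative charge, and C6 is an unsubstituted methylene end, doubly bonded to N4. In the alkyne, C2 is the terminal carbon and bears a hydrogen, while C5 is the internal carbon and carries a methylene group. That methylene links C5 to the ester group, one atom removed from the triple bond.

The nitrone has two reacting ends, O1 and C6, and the alkyne has two, C2 and C5, so two pairings exist. The substituted carbon at oxygen path is `CC[N+:4](=[CH2:6])[O-:1].CCOC(=O)C[C:5]#[CH:2]>>CCOC(=O)C[C:5]1=[CH:2][CH2:6][N:4](CC)[O:1]1`, in which C6-C2 forms and O1-C5 forms. The substituted carbon at carbon path is `CC[N+:4](=[CH2:6])[O-:1].CCOC(=O)C[C:5]#[CH:2]>>CCOC(=O)C[C:5]1=[CH:2][O:1][N:4](CC)[CH2:6]1`, in which C6-C5 forms and O1-C2 forms. On both paths two bonds form, a ring of five atoms closes, C2-C5 drops from a triple to a double bond and C6-N4 drops to a single bond.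

The forecaster reasoned that the methylene would insulate the ester group from the triple bond and that the substituent would behave like an alkyl group. The forecaster thought that the occupied frontier orbital of the alkyne would have its larger coefficient on C2 and that this would pair with the larger coefficient of the nitrone on C6. The forecaster argued that the other pairing would set the coefficients badly and would bring C6 next to the substituted carbon. The forecaster expected that the substituted carbon at oxygen path would have the lower barrier, and it guessed how wide the gap to the other path would be.

Energies are given in electronic energy at ωB97M-V/def2-TZVP//B3LYP-D3(BJ)/def2-SVP in the gas phase and a barrier is counted from the separated molecules, unless something else is named. The blind forecast that the substituted carbon at oxygen path would have the lower barrier holds: the barrier in electronic energy above the separated molecules at ωB97M-V/def2-TZVP//B3LYP-D3(BJ)/def2-SVP in the gas phase on the substituted carbon at oxygen path, 8.6 kcal/mol, is lower than that on the substituted carbon at carbon path, 11.5 kcal/mol. On the size of the gap, the blind forecast of 2.0 kcal/mol for the gap by which the substituted carbon at oxygen path would lie below the other, both barriers taken in electronic energy above the separated molecules at ωB97M-V/def2-TZVP//B3LYP-D3(BJ)/def2-SVP in the gas phase, came out 0.9 kcal/mol too small, which counts as a hit.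

Each path runs through a transition state in which the reacting atoms form a ring of five atoms. What do the two optimised structures look like at the forming bonds? The calculation finds lengths of 2.16 Å for C6-C2 and 2.16 Å for O1-C5 at the transition state of the substituted carbon at oxygen path, and lengths of 2.18 Å for C6-C5 and 2.11 Å for O1-C2 at the transition state of the substituted carbon at carbon path.

With the geometries in hand, the two paths can be set side by side: the substituted carbon at oxygen path is favoured over the substituted carbon at carbon path, of the paths computed. In numbers, the barrier in electronic energy above the separated molecules at ωB97M-V/def2-TZVP//B3LYP-D3(BJ)/def2-SVP in the gas phase of the substituted carbon at carbon path lies 2.9 kcal/mol above that of the substituted carbon at oxygen path.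

In what, then, do the two transition states differ? The bond orders are of Wiberg's kind, in the IAO basis, at B3LYP-D3(BJ)/def2-SVP. How far have the forming bonds come? The mean share of their change in bond order that the two forming bonds have made at the transition state of the substituted carbon at oxygen path, 32%, and that at the transition state of the substituted carbon at carbon path, 32%, are about the same. On the position along the path, the transition state is early in both paths. How evenly is the change shared between the two forming bonds? The synchronicity at the transition state of the substituted carbon at carbon path, 0.93, is larger than that at the transition state of the substituted carbon at oxygen path, 0.86. C6-C5 and O1-C2 are about equally far along at the transition state of the substituted carbon at carbon path.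

Next come the products, which differ in how the ring is joined. In `CCOC(=O)C[C:5]1=[CH:2][CH2:6][N:4](CC)[O:1]1`, O1 is bonded to C5, the ring carbon bearing the side chain with the ester group, and C6 is bonded to C2. In `CCOC(=O)C[C:5]1=[CH:2][O:1][N:4](CC)[CH2:6]1`, O1 is bonded to C2 and C6 is bonded to C5. The reaction energy in electronic energy between the separate, relaxed molecules of the two sides at ωB97M-V/def2-TZVP//B3LYP-D3(BJ)/def2-SVP in the gas phase on the substituted carbon at oxygen path, -54.2 kcal/mol, is lower than that on the substituted carbon at carbon path, -51.6 kcal/mol.

The method behind the geometries offers a second reading of the barriers: the barrier in electronic energy above the separated molecules at B3LYP-D3(BJ)/def2-SVP in the gas phase on the substituted carbon at carbon path, 6.1 kcal/mol, is higher than that on the substituted carbon at oxygen path, 3.1 kcal/mol.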